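The forecaster looked at `C[c:11]1[n:4][n:9][cH:10][n:1][n:3]1.C[Si](C)(C)C[C:6]#[CH:5]>>C[Si](C)(C)C[C:6]1=[CH:5][C@@H:10]2[N:9]=[N:4][C@@:11]1(C)[N:3]=[N:1]2` and thought first of the ring as a four-atom component taking up the two carbons of the triple bond.

The step drawn here, read from left to right, is a Diels-Alder reaction of an azine with an alkyne.

What do the structures show? Partner A is `C[c:11]1[n:4][n:9][cH:10][n:1][n:3]1`, which bears N1, N3, N4, N9, C10 and C11, and partner B is `[CH:5]#[C:6]C[Si](C)(C)C`, which bears C5 and C6. Partner A is a six-membered ring of four nitrogen atoms and two carbon atoms. C10 carries a hydrogen and C11 a methyl group. In partner B, C5 is the terminal carbon of the triple bond and C6 carries the silylmethyl group. The bonds that form are C11-C6 and C10-C5. The product is a bicycle in which C10 and C11 are linked by three bridges: N3-N1, N4-N9 and C6-C5. N3-N1 and N4-N9 are drawn there as double bonds, C11-N3 and N1-C10 as single bonds, and C6-C5 as a double bond.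

Would the two new bonds form at one pace? The forecaster reasoned that C10, with only its hydrogen, should be the more electrophilic ring carbon. It reasoned that the methyl group on C11 should push electron density into the ring. The forecaster argued that the carbon-silicon bond near C6 should overlap with the triple bond and make C5 the more nucleophilic end. The forecaster expected both effects to point the same way. The forecaster concluded that C10-C5 would be the shorter contact at the transition state and that C11-C6 would be the longer one.

What barrier should the pair face? The forecaster argued that a plain alkyne should be a sluggish partner for this ring. It reasoned that the methyl group should dampen the electrophilicity of the ring slightly and that the silicon group should help a little.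

Where on the path should the saddle point stand? The forecaster judged that the transition state would be central, with the forming bonds still fairly long and the ring only partly disrupted.

What shape does the path take in the calculation? The path runs in one stage. The saddle point on it carries a single imaginary frequency of 482i cm-1.

How long are the two contacts there? The optimised structure has a C10-C5 distance of 2.05 Å at the transition state, and the forecast of 2.15 Å for C10-C5 proved 0.10 Å too long, which counts as a hit. Next to it lies a C11-C6 distance of 2.40 Å. The forecast of 2.45 Å for C11-C6 proved 0.05 Å too long, which counts as a hit. At the other end of the path stand a C11-C6 distance of 1.51 Å at the product end of the path and a C10-C5 distance of 1.48 Å.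

Which motion carries the system across the saddle point? Of the stretching of the two forming bonds in the imaginary mode, C11-C6 makes up 34%, and of the stretching of the two forming bonds in the imaginary mode, C10-C5 makes up 66%.

How far have the bonds come? The charges are IAO charges and the bond orders are of Wiberg's kind, in the IAO basis, at B3LYP-D3(BJ)/def2-SVP. The two new contacts show a C11-C6 bond order of 0.24 at the transition state and a C10-C5 bond order of 0.39. Within the ring the computed structure has an N3-N1 bond order of 1.59 and an N4-N9 bond order of 1.58, and beside them stand a C11-N3 bond order of 1.26 and an N1-C10 bond order of 1.23. The former triple bond has a C6-C5 bond order of 2.43. C11-C6 has covered 24% of the way to its product bond order, and C10-C5 has covered 37% of the way to its product bond order. The two forming bonds have made 30% of their change in bond order on average. The blind forecast that the transition state would be central does not hold: the transition state is early.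

Does charge pass between the partners? In the computed structure, partner A has taken up 0.11 e of charge at the transition state, and partner B has given up 0.11 e of charge at the transition state.

What remains is the energy. The setting, unless another is named: free energy (harmonic, 1 M), ωB97M-V/def2-TZVP//B3LYP-D3(BJ)/def2-SVP, the gas phase, with a barrier measured from the complex of the two partners. The step as a whole comes to a -24.7 kcal/mol reaction energy at ωB97M-V/def2-TZVP//B3LYP-D3(BJ)/def2-SVP in the gas phase, in free energy (harmonic, 1 M), between the minima at the two ends of the path.

What does it cost to reach the saddle point? Split by partner, the 18.5 kcal/mol of electronic energy to distort partner A, the 13.3 kcal/mol of electronic energy to distort partner B and the electronic interaction energy of -18.6 kcal/mol between them add up to the barrier of 13.2 kcal/mol in electronic energy above the separated molecules at B3LYP-D3(BJ)/def2-SVP in the gas phase. The electronic distortion energy of partner B at B3LYP-D3(BJ)/def2-SVP in the gas phase, 13.3 kcal/mol, is smaller than that of partner A, 18.5 kcal/mol.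

The climb from the complex comes out as a barrier of 29.1 kcal/mol at ωB97M-V/def2-TZVP//B3LYP-D3(BJ)/def2-SVP in the gas phase, in free energy (harmonic, 1 M), above the complex of the two partners. The blind forecast of 28.0 kcal/mol for the barrier in free energy (harmonic, 1 M) above the complex of the two partners at ωB97M-V/def2-TZVP//B3LYP-D3(BJ)/def2-SVP in the gas phase proved 1.1 kcal/mol too low, which counts as a hit.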